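On the left of `CC(=O)/[CH:6]=[N+:9](/C)[O-:3].C/[CH:8]=[CH:5]/CC#N>>CC(=O)[C@H:6]1[N:9](C)[O:3][C@@H:8](C)[C@@H:5]1CC#N`, one molecule carries an acetyl group on C6, and C6 is double-bonded to N9. N9 bears a methyl group and O3, with a formal plus charge on N9 and a formal minus charge on O3. In the other molecule, C5 and C8 share the double bond; C8 bears a methyl group and C5 bears a cyanomethyl group. As drawn, from left to right, this step is a 1,3-dipolar cycloaddition of a nitrone to an alkene. Two bonds form: C6-C5 and O3-C8. C6-N9 drops to a single bond, and so does C5-C8. The product is a ring of C6, N9, O3, C8 and C5, with the acetyl group, the methyl group and the cyanomethyl group all still in place.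

The saddle point and the minima on both sides were optimised at B3LYP-D3(BJ)/def2-SVP in the gas phase. At the saddle point the reacting atoms form a ring of five atoms, exo, with the carbonyl group on C6 s-trans. Every other level here is a single point on those structures. How high is the barrier to this step? And how far does that number shift when the level changes and the structures stay as they are?

For the energies, unless something else is named, barriers are counted from the separated molecules and given in electronic energy, in the gas phase, at B3LYP-D3(BJ)/def2-SVP. B3LYP-D3(BJ)/6-31G(d) keeps the functional and swaps the basis set. From B3LYP-D3(BJ)/def2-SVP to B3LYP-D3(BJ)/6-31G(d)//B3LYP-D3(BJ)/def2-SVP the barrier, counted from the separated molecules, moves by 0.0 kcal/mol: the two values count as about the same; both barriers are in electronic energy in the gas phase. From B3LYP-D3(BJ)/def2-SVP to ωB97X-D/6-311+G(d,p)//B3LYP-D3(BJ)/def2-SVP the barrier, counted from the separated molecules, rises by 4.6 kcal/mol; both barriers are in electronic energy in the gas phase.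

Now the barriers themselves, in the same order. The calculation starts from a barrier of 8.7 kcal/mol in electronic energy above the separated molecules at B3LYP-D3(BJ)/def2-SVP in the gas phase. With the basis set swapped, the step has a barrier of 8.7 kcal/mol in electronic energy above the separated molecules at B3LYP-D3(BJ)/6-31G(d)//B3LYP-D3(BJ)/def2-SVP in the gas phase. The remaining level gives the step a barrier of 13.3 kcal/mol in electronic energy above the separated molecules at ωB97X-D/6-311+G(d,p)//B3LYP-D3(BJ)/def2-SVP in the gas phase.

What about the two ends of the reaction, the separate starting molecules and the finished ring `CC(=O)[C@@H]1[C@@H](CC#N)[C@H](C)ON1C`? The computed step has a -29.2 kcal/mol reaction energy in electronic energy between the separate, relaxed molecules of the two sides at B3LYP-D3(BJ)/def2-SVP in the gas phase. Swapping the basis set gives a -30.4 kcal/mol reaction energy in electronic energy between the separate, relaxed molecules of the two sides at B3LYP-D3(BJ)/6-31G(d)//B3LYP-D3(BJ)/def2-SVP in the gas phase. The remaining level gives a -33.3 kcal/mol reaction energy in electronic energy between the separate, relaxed molecules of the two sides at ωB97X-D/6-311+G(d,p)//B3LYP-D3(BJ)/def2-SVP in the gas phase.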